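`c1c[n:2][c:5]([N:7]=[N+:1]=[N-:4])cn1>>c1c[n:2]2[n:4][n:1][n:7][c:5]2cn1`

`COc1nc[c:5]([N:7]=[N+:1]=[N-:4])[n:2][cH:9]1>>COc1nc[c:5]2[n:2]([cH:9]1)[n:4][n:1][n:7]2`

As drawn, from left to right, either reaction is an azide-tetrazole ring closure.

The hydrogen member and the methoxy member differ at one ring position: where the hydrogen member carries a hydrogen, the methoxy member carries a methoxy group. Each starting material is an azidopyrazine, a six-membered ring with two nitrogens set opposite each other and an azide chain on the ring carbon C5. The chain runs N7, N1, N4, with N7 attached to C5. The ring nitrogen N2 stands right beside C5. The ring closure joins the free end of the chain to this ring nitrogen: N2-N4 forms, and no bond breaks as drawn. C5-N7, a single bond in the azide, gains double-bond character in the new ring. The methoxy group stands on the ring carbon opposite C5. That carbon is bonded to C9, and C9 is bonded to N2. The group therefore sits neither on a reacting atom nor next to one, but further off, and it stays in place through the reaction. Each product has a new five-membered tetrazole ring, made of N2, N4, N1, N7 and C5, which shares C5 and N2 with the six-membered ring.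

The energies in both media rest on the geometries optimised in the gas phase; no lower barrier is named where the two lie within 1.0 kcal/mol; both members' barriers are counted from the reactant at its lowest located minimum; the barriers are given in electronic energy, all of them at B3LYP-D3(BJ)/def2-SVP. For the hydrogen member the barrier in the gas phase is 21.6 kcal/mol, for the methoxy member it is 23.5 kcal/mol; between the two lies a gap of 1.9 kcal/mol, the hydrogen member being the lower. The barriers in a conductor-like polarizable continuum model of acetonitrile are 20.2 kcal/mol for the hydrogen member and 21.9 kcal/mol for the methoxy member; the hydrogen member's is the lower by 1.7 kcal/mol. From the gas phase to the conductor-like model of acetonitrile the hydrogen member's barrier moves by -1.4 kcal/mol and the methoxy member's by -1.6 kcal/mol; the gap, the methoxy member's barrier less the hydrogen member's, goes from +1.9 kcal/mol to +1.7 kcal/mol: a move of 0.2 kcal/mol. Among 424 counted pairs that 368 reactions of the class form, by size, the median move is 1.0 kcal/mol for a barrier and 0.3 kcal/mol for a gap, and eight gaps of ten move by 0.5 kcal/mol or less; counted over the 82 pairs whose gap is called in the gas phase: the same order in the conductor-like model of acetonitrile in 59, the other order in none, too close to call in 23; this pair is among those counted. With a further pair of the class in view, the gap in the gas phase carries over to the conductor-like model of acetonitrile as it is, within 0.5 kcal/mol in eight cases of ten; a barrier by itself moves by 1.0 kcal/mol in the median, at least twice as far as a gap (0.3 kcal/mol); the 0.5 kcal/mol comes from the spread of the gaps' moves and says nothing of the error of the continuum model. This pair's own move of the gap, 0.2 kcal/mol, lies within the 0.5 kcal/mol that covers eight cases of ten; the order of the two holds, with the hydrogen member the lower in the gas phase as in the conductor-like model of acetonitrile.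

How often such an estimate holds was counted on some computed cases of the class; for further cases it may hold less often.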